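`COC(=O)C[C:8]1=[C:1](Cl)[CH2:6][C:2](=[O:5])[CH2:9]1`

The reactant is a five-membered cyclic ketone. Its ring holds one carbon-carbon double bond, set across the ring from the carbonyl group. C1, at one end of that double bond, carries a chlorine atom; C8, at the other end, carries a methylene group that leads on to a methyl ester. The ester group therefore stays outside the ring, one methylene removed from C8. The carbonyl carbon C2, which bears O5, stands between the two ring methylene groups C6 and C9. Each of these is joined to C2 by a single bond as drawn. C6 links C2 to the chlorine-bearing carbon, and C9 links C2 to the carbon with the ester side chain. The two halves of the ring thus differ only in what sits on C1 and C8. The step as drawn is `COC(=O)C[C:8]1=[C:1](Cl)[CH2:6][C:2](=[O:5])[CH2:9]1>>COC(=O)C[C:8]([C:1](Cl)=[CH2:6])=[CH2:9].[C-:2]#[O+:5]`.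

As drawn, from left to right, this step is a cheletropic loss of carbon monoxide from a cyclic ketone to a diene.

Reading the two sides of the arrow, C6-C2 breaks and C9-C2 breaks, so two bonds are lost from C2, and C2 leaves with O5 as carbon monoxide. C6-C1 rises to a double bond, C8-C9 rises to a double bond, C2-O5 rises to a triple bond, and C1-C8 drops to a single bond. In the drawn diene no ring remains: C6 and C9 are now terminal methylene ends on the neighbouring carbons C1 and C8, with the chlorine still on C1 and the ester side chain still on C8.

From these structures the forecaster pictured one cyclic transition state. It reasoned that the step would be a single concerted event, with no intermediate between two separate bond breakings. The forecaster argued that the two sides of the ring would be inequivalent. It reasoned, mistakenly, that the lone pairs of the chlorine could stabilize electron deficiency or partial radical character developing on C1 as C6-C2 lengthened; such character would fall on C6 and C8, the ends of the allyl unit, not on its middle carbon C1. It judged the side chain on C8 to be electronically mild. It expected C6-C2 to stretch first, with C9-C2 following. The forecaster reasoned that two carbon-carbon single bonds would have to break against only the gain of conjugation and a very stable small molecule. It inferred its estimate of the barrier from that balance. It expected both bonds to be stretched at the saddle point and the transition state to be late, past the midpoint.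

Now the calculation. Its energies share one convention: barriers are counted from the minimum at the reactant end of the path; unless something else is named they are given in electronic energy, in the gas phase, at B3LYP-D3(BJ)/def2-SVP. For the bonds, by bond order is meant the Wiberg bond order in the IAO basis. The path is best followed through the pair of bonds that tie the carbonyl carbon to its ring neighbours, with an eye on their lengths and bond orders at each point. 2% into the stretch of the path in which the bonds change, the electronic energy at B3LYP-D3(BJ)/def2-SVP in the gas phase stands at 18.3 kcal/mol above the minimum at the reactant end of the path; C6-C2 is 1.62 Å long (bond order 0.89), C9-C2 is 1.58 Å long (0.92).

Where along the path does the highest point come? The transition state lies at 52% of the stretch of the path in which the bonds change. On the place of that saddle point: the blind forecast that the transition state would be late does not hold: judged by how far the bond changes have come, the transition state is central. How high does it stand? In the calculation the step has a 54.4 kcal/mol barrier in electronic energy above the minimum at the reactant end of the path at B3LYP-D3(BJ)/def2-SVP in the gas phase. Beside it stands a 57.4 kcal/mol barrier in electronic energy above the minimum at the reactant end of the path at ωB97M-V/def2-TZVP//B3LYP-D3(BJ)/def2-SVP in the gas phase. The blind forecast of 47.0 kcal/mol for the barrier in electronic energy above the minimum at the reactant end of the path at B3LYP-D3(BJ)/def2-SVP in the gas phase was 7.4 kcal/mol too low.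

Do C6-C2 and C9-C2 change together or one after the other? C6-C2 reaches half of its change at 46% of the stretch of the path in which the bonds change. Likewise, C9-C2 reaches half of its change at 48% of that stretch. C6-C2 and C9-C2 are about equally far along at the transition state. The blind forecast that C6-C2 would change before C9-C2 along the path stays open: the calculation does not settle it. For the shape of the path, the forecast that the path would run in one stage holds: the path has a single stage.

Beyond the saddle point the same two bonds are the ones to read once more. 96% into the stretch of the path in which the bonds change, the electronic energy at B3LYP-D3(BJ)/def2-SVP in the gas phase stands at 39.2 kcal/mol above the minimum at the reactant end of the path; C6-C2 is 2.65 Å long (bond order 0.06), C9-C2 is 2.61 Å long (0.07). At 96% of that stretch the path is not yet at its end: the energy there lies 9.3 kcal/mol above the minimum at the product end of the path. The calculation assigns the step a 29.9 kcal/mol reaction energy in electronic energy between the minima at the two ends of the path at B3LYP-D3(BJ)/def2-SVP in the gas phase.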